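`COB(OC)[CH:4]=[CH2:10].C[C:5](=[O:3])[O:1][OH:8]`

Study notes on one step, starting with the groups at the reacting atoms as drawn. C4 is an alkene carbon carrying one hydrogen and a boron atom, and that boron holds two methoxy groups. C10, its partner in the carbon-carbon double bond, is a methylene end. The boron group is therefore on C4 and next to C10. The other molecule is peracetic acid. H8 is bonded to O8, O8 to O1, and O1 to C5. C5 carries a methyl group and the carbonyl oxygen O3.

The labelled reaction: `COB(OC)[CH:4]=[CH2:10].C[C:5](=[O:3])[O:1][OH:8]>>COB(OC)[C@@H:4]1[CH2:10][O:8]1.C[C:5]([OH:3])=[O:1]`.

As drawn, from left to right, this step is an epoxidation of an alkene by a peracid (the Prilezhaev reaction).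

Now the bookkeeping, atom by atom. O8 leaves the peracid and ends up bonded to both alkene carbons. C10-O8 forms and C4-O8 forms. The O8-O1 bond breaks, and the O8-H8 bond breaks as well. H8 does not go with O8: it ends up on the carbonyl oxygen of the peracid, so H8-O3 is a new bond. That makes three bonds formed and two broken, all in the same step.

Three more bonds change order, and the drawings show each one. C10-C4 drops to a single bond, and it stays in place as one side of the new ring. C5-O3 drops to a single bond, leaving O3 as the hydroxyl oxygen of the acid. O1-C5 rises to a double bond, leaving O1 as the new carbonyl oxygen. The two oxygens on C5 have swapped roles from one side of the arrow to the other: the former carbonyl oxygen now holds the hydrogen, and the former peroxide oxygen is now the carbonyl oxygen.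

The two products can be read off directly. One is a three-membered ring of two carbons and one oxygen, with the boron and its two methoxy groups still attached to one ring carbon. That carbon, C4, is drawn as a stereocentre, bearing boron, hydrogen, C10 and O8. C10 is the ring methylene. The other product is acetic acid, with the methyl group still on C5.

A bond's progress is the share made of its change in Wiberg bond order from end to end of the path; the energies, electronic, in the gas phase, at B3LYP-D3(BJ)/def2-SVP, count from the complex of the two partners. This step's barrier is 20.9 kcal/mol and its reaction energy -52.0 kcal/mol. The saddle point in numbers: C10-O8 2.11 Å (bond order 0.33), C4-O8 2.03 Å (bond order 0.32), H8-O3 1.59 Å (bond order 0.16), O8-H8 1.02 Å (bond order 0.69) and O8-O1 1.86 Å (bond order 0.50). On the mean the several forming and breaking bonds have come 29% of their way at the saddle point; the 120 steps of its class computed alike show a median of 28%, eight of ten between 23% and 32%: this step lies inside that span. Halved at the median of their reaction energies, -52.6 kcal/mol, these steps show a median of 27% at the saddle points of the more downhill half and of 29% in the other half: in this class the bonds have come less far at the saddle points of the more downhill steps; this step is of the less downhill half. Three classes, computed alike and ordered by their median reaction energies, each with that median and, behind it, the median of how far the bonds have come at its saddle points: this step's own class, 120 steps: -52.6 kcal/mol, 28%; 53 steps of the kind a [2+2] cycloaddition of a ketene with an alkene to a cyclobutanone: -28.4 kcal/mol, 41%; 382 steps of the kind an azide-tetrazole ring closure: +0.9 kcal/mol, 36%. At the more reliable ωB97M-V/def2-TZVP the median reaction energy for the azide-tetrazole ring closure would be about -5 kcal/mol in place of +0.9 kcal/mol, so over half of the steps counted for it are downhill, not uphill.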